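How high is the barrier when one aromatic ring is carried past another about the single bond joining them? Two fused heterocycles pose the question: `c1ccc(O)c(-c2c(c(-c3ccc(cc3)CC)[n:4][c:3]3c2c(C)[n:8][n:6]3-[c:1]2[c:7](ccc[cH:2]2)[CH3:5])C#N)c1`, case A, and `[c:14]1([n:13]cc(c[c:16]1[N:12](C)C)C)-[c:11]1[c:15](nn2c(cc([n:10][c:17]21)C)N(CCC)CCC)C`, case B. OrbMol v2 (a neural network potential) yielded both geometries and energies. In case A a pyrazole ring is fused to a pyridine ring, and that pyridine ring carries a nitrile group, a hydroxyphenyl ring and an ethylphenyl ring, all remote from the moving part. In case B a pyrazole ring is fused to a pyrimidine ring, which carries a dipropylamino group and a methyl group. The step, each time, is the passage of two joined aromatic rings through a common plane. The two drawings are alike in this: each axis starts at the pyrazole ring of a fused pair. They differ at the axis itself: in case A the pyrazole end is the nitrogen N6 and the partner is a benzene ring, while in case B the pyrazole end is the carbon C11 and the partner is a pyridine ring.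

Case A comes first. Next to the axis of case A, C3 belongs to a fused ring, N8 is bare, C7 bears a methyl group and C2 bears a hydrogen. Going through the plane brings C3 of case A past C2 and N8 past C7. At the start the angle between the two ring planes of case A is about 55°, at the transition state 1°, at the end about 55°. The torsion angle C3-N6-C1-C7 of case A measures 179° at the saddle. Here N4 is the pyridine nitrogen, H2 sits on the benzene ring, and H5 belongs to the methyl group on C7. Where C3 of case A passes C2, the nearest approach is N4···H2 at 2.13 Å, and on the edge where N8 of case A faces C7, the closest contact at the transition state is N8···H5 at 2.52 Å. At the transition state N6-C1 of case A comes to 1.43 Å; it is 1.42 Å at the start and 1.42 Å at the end, and the angle N6-C1-C2 of case A stays at 118° throughout. Energies are gas-phase electronic energy, counted from the starting form. The step involves a climb of 4.6 kcal/mol to the saddle point for case A. Each barrier comes from one starting conformer only. The end minus the start of case A comes to 0.1 kcal/mol, and the two count as level.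

In case B, N12 belongs to a dimethylamino group on the pyridine ring. Next to the axis of case B, C16 bears a nitrogen substituent, N13 is bare, C17 belongs to a fused ring and C15 bears a methyl group. At the saddle point C17 of case B faces N13 and C15 faces C16. At the transition state the angle between the two ring planes of case B comes to 0°; it is about 60° at the start and about 60° at the end. Here N10 is the pyrimidine nitrogen beside the ring fusion, and N13 is the pyridine nitrogen. Where C17 of case B passes N13, N10···N13 closes to 2.76 Å at the saddle point. The group joined through C16-N12 of case B turns as well. Over this path the computation gives a barrier of 12.3 kcal/mol for case B. End minus start of case B comes to 0.2 kcal/mol, and the two count as level. All these energies rest on one method. The potential stands in for ωB97M-V with def2-TZVPD. The two barriers can now be set side by side. Case B has the higher barrier, 7.7 kcal/mol above that of case A. The axis atoms, the partner rings and the groups beside them all differ between the drawings. These are different molecules, so a gap in barrier need not come from the axis alone. The values above belong to the single path drawn for each molecule. Each molecule has one located transition state here, and more may exist.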